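Look at what sits on the reacting atoms. In the dipole `C[N-:9][N+:4]#[C:7]C(F)(F)F` the carbon end C7 carries a trifluoromethyl group and the nitrogen end N9 carries a methyl group, with N4 between them. In the alkene `C/[CH:8]=[CH:3]/C` both C8 and C3 carry one methyl group each, on opposite sides of the double bond. C7-C8 forms and N9-C3 forms, and the product `C[N:9]1[N:4]=[C:7](C(F)(F)F)[C@@H:8](C)[C@@H:3]1C` is a five-membered ring.

The forecaster reasoned that the trifluoromethyl group on the dipole carbon should help the interaction with a dialkyl alkene. It thought that the methyl groups on both alkene carbons would assist that same interaction, but that they would also get in the way at both new bonds. The forecaster judged bending the linear dipole to be the main cost of the climb. For the reaction energy, the forecaster argued that trading two pi bonds for two sigma bonds and a stable ring should release plenty of energy.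

Before any number, the convention: energies are given in electronic energy at ωB97M-V/def2-TZVP//B3LYP-D3(BJ)/def2-SVP in the gas phase, unless something else is named, and a barrier is counted from the separated molecules. For this saddle point, where the reacting atoms form a ring of five, the calculation finds a barrier in electronic energy above the separated molecules at ωB97M-V/def2-TZVP//B3LYP-D3(BJ)/def2-SVP in the gas phase that comes to 7.3 kcal/mol. On the height of the climb, the blind forecast of 14.0 kcal/mol for the barrier in electronic energy above the separated molecules at ωB97M-V/def2-TZVP//B3LYP-D3(BJ)/def2-SVP in the gas phase lies 6.7 kcal/mol over the calculated value. The blind forecast of -46.0 kcal/mol for the reaction energy in electronic energy between the separate, relaxed molecules of the two sides at ωB97M-V/def2-TZVP//B3LYP-D3(BJ)/def2-SVP in the gas phase lies 29.4 kcal/mol over the calculated value.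

That is the bare electronic number, and the same saddle point can be quoted in other kinds of energy. As a start, going from electronic energy to electronic energy with zero-point energy at B3LYP-D3(BJ)/def2-SVP in the gas phase moves the barrier, counted from the separated molecules, by 0.7 kcal/mol, which counts as about the same. Going from electronic energy to enthalpy at B3LYP-D3(BJ)/def2-SVP in the gas phase moves the barrier, counted from the separated molecules, by 0.4 kcal/mol, which counts as about the same. The free energy is a different matter: going from electronic energy to free energy (harmonic, 1 atm) at B3LYP-D3(BJ)/def2-SVP in the gas phase raises the barrier, counted from the separated molecules, by 13.7 kcal/mol. With the low modes handled after Grimme, going from electronic energy to free energy (low modes after Grimme, 1 atm) at B3LYP-D3(BJ)/def2-SVP in the gas phase raises the barrier, counted from the separated molecules, by 13.8 kcal/mol.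

What remains is the standard state. For dissolved species the usual reference is a concentration of one mole per litre for each species, in place of the pressure of one atmosphere used for gases. On that footing the computed result is a barrier in free energy (low modes after Grimme, 1 M) above the separated molecules at ωB97M-V/def2-TZVP//B3LYP-D3(BJ)/def2-SVP in the gas phase that comes to 19.1 kcal/mol.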